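Groups first, straight off the drawing `C[C:3](C)=[S+:4][O-:1].c1ccc(C[C:5]#[CH:2])nc1>>C[C:3]1(C)[S:4][O:1][C:5](Cc2ccccn2)=[CH:2]1`: C3 carries two methyl groups, C2 carries one hydrogen, and C5 carries a methylene group that links it to a pyridine ring at the carbon next to the ring nitrogen.

As drawn, from left to right, this step is a 1,3-dipolar cycloaddition of a sulfine (a thiocarbonyl oxide) to an alkyne.

The sulfine is `C[C:3](C)=[S+:4][O-:1]`, with C3 double-bonded to S4, S4 bonded to O1, a positive charge drawn on S4 and a negative charge drawn on O1. The alkyne is `c1ccc(C[C:5]#[CH:2])nc1`, with C2 as its terminal carbon and C5 as its inner one. The product is `C[C:3]1(C)[S:4][O:1][C:5](Cc2ccccn2)=[CH:2]1`, a single molecule with no formal charges, built around a five-membered ring that runs C3, S4, O1, C5, C2 and back to C3. Two bonds form. C3-C2 is the new carbon-carbon bond between the two partners, and O1-C5 is the new carbon-oxygen bond. C3-S4 drops to a single bond, and C2-C5 drops to a double bond. In the product, C3 is a ring carbon with both methyl groups, and C5 is a ring carbon with the methylene group and its pyridine ring.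

One set of geometries, optimised at B3LYP-D3(BJ)/def2-SVP, serves both levels; the comparison is of electronic energies in the gas phase; by reaction energy is meant the difference between the separate, relaxed molecules of the two sides. For this step the calculation gives a reaction energy of -53.7 kcal/mol at B3LYP/def2-SVP and of -60.8 kcal/mol at B3LYP-D3(BJ)/def2-SVP; the shift is -7.1 kcal/mol. In this class, with 679 steps counted, shifts run from -10.6 kcal/mol to -6.5 kcal/mol in eight cases of ten, with a median of -8.7 kcal/mol; among those counted, this step lies inside that span. On a further step of the class, the reaction energy at B3LYP-D3(BJ)/def2-SVP is estimated as the one at B3LYP/def2-SVP less 8.7 kcal/mol, usually to within 2.2 kcal/mol, that span's farthest reach from its median; what the margin covers is the shift's spread among the counted steps, not the error of either level. Worked on this step, -53.7 kcal/mol less 8.7 kcal/mol makes -62.4 kcal/mol; the value computed at B3LYP-D3(BJ)/def2-SVP is -60.8 kcal/mol, a gap of 1.6 kcal/mol, inside the margin.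

How often such an estimate holds was counted on some computed cases of the class; for further cases it may hold less often.

A basis as small as def2-SVP describes oxidised sulfur poorly. B3LYP-D3(BJ)/def2-SVP puts this step's reaction energy too low: on the same geometries ωB97M-V/def2-TZVP gives -49.1 kcal/mol.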